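In the diene `CC[C:1]1=[CH:8][CH:5]=[CH:7]C1` the ethyl group stands on C1, one end of the four-carbon unit C1, C8, C5, C7, and a ring methylene joins C1 to C7, so the diene is held in a ring of five carbons. In the alkene `N#C[CH:6]=[CH2:9]` the cyano group stands on C6, while C9 is an unsubstituted methylene end. The product `CC[C@:1]12C[C@H:7]([CH:5]=[CH:8]1)[CH2:9][C@H:6]2C#N` tells which ends meet. C1-C6 forms between the two substituted carbons, and C7-C9 forms between the two carbons that bear only hydrogen. In the drawn structures C1-C8, C5-C7 and C6-C9 each drop to a single bond, and C8-C5 rises to a double bond. C1 becomes a bridgehead that carries the ethyl group, next to the carbon that carries the cyano group. At the saddle point the reacting atoms form a ring of six atoms, and the approach is exo.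

The saddle point and the minima on both sides were optimised at one level, and the other levels are single points on those structures. As for the conventions, the level is B3LYP-D3(BJ)/def2-SVP in the gas phase and the energies are given in electronic energy, unless something else is named; a barrier is counted from the separated molecules. How high is the barrier of this step, and by how much does the number differ when another level is applied to the same structures?

The shifts come before the barriers, beginning with the level that keeps the basis set and leaves out the D3(BJ) term: in electronic energy in the gas phase, the change from B3LYP-D3(BJ)/def2-SVP to B3LYP/def2-SVP//B3LYP-D3(BJ)/def2-SVP raises the barrier, counted from the separated molecules, by 9.5 kcal/mol. With the other basis set, in electronic energy in the gas phase, the change from B3LYP-D3(BJ)/def2-SVP to B3LYP-D3(BJ)/6-31G(d)//B3LYP-D3(BJ)/def2-SVP lowers the barrier, counted from the separated molecules, by 1.1 kcal/mol. For the next level the calculation finds that in electronic energy in the gas phase, the change from B3LYP-D3(BJ)/def2-SVP to M06-2X/6-31G(d)//B3LYP-D3(BJ)/def2-SVP raises the barrier, counted from the separated molecules, by 2.1 kcal/mol. For the remaining level, in electronic energy in the gas phase, the change from B3LYP-D3(BJ)/def2-SVP to PBE0-D3(BJ)/def2-SVP//B3LYP-D3(BJ)/def2-SVP lowers the barrier, counted from the separated molecules, by 2.6 kcal/mol.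

The barriers themselves stand in the same order: keeping the structures of the saddle point and of the minima on both sides as B3LYP-D3(BJ)/def2-SVP gave them, the barrier in electronic energy above the separated molecules in the gas phase is 6.5 kcal/mol at B3LYP-D3(BJ)/def2-SVP, 16.0 kcal/mol at B3LYP/def2-SVP, 5.4 kcal/mol at B3LYP-D3(BJ)/6-31G(d), 8.5 kcal/mol at M06-2X/6-31G(d) and 3.9 kcal/mol at PBE0-D3(BJ)/def2-SVP.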